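`OC[C:8]([CH2:1][CH2:6][CH:3]=[CH2:9])=[CH2:5]`

Start with what sits where. C8 carries a hydroxymethyl group and a double bond out to the methylene end C5, and its third bond runs to C1. C1 and C6 are plain methylene carbons joined to each other. C6 is attached to C3, and C3 carries one hydrogen and a double bond out to the methylene end C9. Read along the chain and the reactant is a diene whose two double bonds are separated by the methylene carbons C1 and C6. The alcohol oxygen is one carbon away from C8, outside the chain of reacting atoms. The reaction as drawn is `OC[C:8]([CH2:1][CH2:6][CH:3]=[CH2:9])=[CH2:5]>>OC[C:8](=[CH2:1])[CH2:5][CH2:9][CH:3]=[CH2:6]`.

Now walk through the drawn bonds. C9-C5 forms between the two methylene ends, and C6-C1 breaks in the middle of the chain. C3-C6 rises to a double bond, and so does C1-C8. C9-C3 drops to a single bond, and so does C8-C5. At the saddle point, C5, C8, C1, C6, C3 and C9 form a ring of six atoms, in a chair shape. C8 keeps the hydroxymethyl group, and its double bond now goes to C1, in place of C5. Strip the labels and both sides read `C=CCCC(=C)CO`: the step swaps which carbons play which part and hands back the same compound. What does this reshuffle of the chain cost?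

No structure was relaxed in a solvent: each number there rests on single points at the gas-phase geometries and is set against the gas phase; energies are electronic, at B3LYP-D3(BJ)/def2-SVP, the barrier counted from the minimum at the reactant end of the path; 0.5 kcal/mol or less counts as about the same. The calculation finds a barrier of 32.0 kcal/mol in the gas phase for this step. With the conductor-like model, acetonitrile raises the barrier by 0.6 kcal/mol; toluene raises it by 0.3 kcal/mol: the second counts as about the same as in the gas phase. With SMD, acetonitrile raises the barrier by 0.3 kcal/mol; toluene lowers it by 0.1 kcal/mol: both count as about the same as in the gas phase. Which of the two continuum models is used, the conductor-like one or SMD, moves the barrier by no more than 0.5 kcal/mol for either solvent. C8 is the one reacting carbon that carries the hydroxymethyl group. By charge is meant the IAO charge. The labelled atoms are the chain carbons C5, C8, C1, C6, C3 and C9: C9-C5 forms, C6-C1 breaks, C3-C6 and C1-C8 rise to double bonds, and C9-C3 and C8-C5 drop to single bonds. The labelled atoms bear about as much charge, whatever its sign, at the transition state as at the reactant end of the path. Take 100 steps computed alike whose labelled atoms bear about as much charge, signs aside, at the transition state: acetonitrile in the conductor-like model lowers the barrier in 55 of them, leaves it about the same in 33 and raises it in 12; this step is among the 12 with the higher barrier; in SMD acetonitrile leaves this step's barrier about the same.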